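In `CO[C:2](=[CH2:1])[O:4][CH2:3][C:5](c1ccccc1Cl)=[CH2:8]>>CO[C:2]([CH2:1][CH2:8][C:5](c1ccccc1Cl)=[CH2:3])=[O:4]`, C1-C8 forms. In the same step, O4-C3 breaks. C1 is the methylene end of the carbon-carbon double bond on C2, and C2 also carries the methoxy group and O4. O4 is joined to the methylene carbon C3, and C3 to C5, which carries the chlorine-bearing benzene ring and the methylene end C8. The chain C1, C2, O4, C3, C5, C8 counts six atoms; the new bond joins its two ends, and the bond that breaks lies at its middle. In the drawn product, C2-O4 rises to a double bond and C3-C5 rises to a double bond. C1-C2 drops to a single bond, and C5-C8 drops to a single bond. The product thus carries an ester group at C2 and a methylene end, C3, on C5. As drawn, from left to right, this step is a Claisen-type [3,3]-sigmatropic rearrangement of an allyl vinyl or allyl aryl ether, sulfide or amine.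

The saddle point and the minima on both sides were optimised at B3LYP-D3(BJ)/def2-SVP in the gas phase, and every other level named here is a single point on those structures. At the saddle point the reacting atoms form a ring of six atoms, in a chair shape. How high is the barrier on these structures? How far does the number differ from level to level, and in which direction? And what is the reaction energy at each level? Unless something else is named, barriers are counted from the reactant at its lowest located minimum and given in electronic energy, in the gas phase, at B3LYP-D3(BJ)/def2-SVP.

The shifts come ahead of the barriers, beginning with the dispersion term alone: at B3LYP-D3(BJ)/def2-SVP, in electronic energy, the D3(BJ) dispersion term lowers the barrier, counted from the reactant at its lowest located minimum, by 1.7 kcal/mol. Two other basis sets stand next in line, with the dispersion term kept. For the first of them, with B3LYP-D3(BJ)/def2-SVP as the reference, B3LYP-D3(BJ)/6-31G(d)//B3LYP-D3(BJ)/def2-SVP gives a barrier, counted from the reactant at its lowest located minimum, that is 2.8 kcal/mol lower, in electronic energy in the gas phase. For the second, with B3LYP-D3(BJ)/def2-SVP as the reference, B3LYP-D3(BJ)/def2-TZVP//B3LYP-D3(BJ)/def2-SVP gives a barrier, counted from the reactant at its lowest located minimum, that is 1.2 kcal/mol lower, in electronic energy in the gas phase. The two remaining levels are built on other functionals. At the first of these, with B3LYP-D3(BJ)/def2-SVP as the reference, M06-2X/def2-TZVP//B3LYP-D3(BJ)/def2-SVP gives a barrier, counted from the reactant at its lowest located minimum, that is 5.2 kcal/mol higher, in electronic energy in the gas phase. The last level of the series brings one more basis set as well: with B3LYP-D3(BJ)/def2-SVP as the reference, ωB97X-D/6-311+G(d,p)//B3LYP-D3(BJ)/def2-SVP gives a barrier, counted from the reactant at its lowest located minimum, that is 3.5 kcal/mol higher, in electronic energy in the gas phase.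

Now the barriers themselves, in the same order of levels. The starting point is an 18.8 kcal/mol barrier above the reactant at its lowest located minimum, in electronic energy at B3LYP-D3(BJ)/def2-SVP in the gas phase. With the dispersion term removed, the step has a 20.5 kcal/mol barrier above the reactant at its lowest located minimum, in electronic energy at B3LYP/def2-SVP//B3LYP-D3(BJ)/def2-SVP in the gas phase. The first of the other basis sets gives a 16.0 kcal/mol barrier above the reactant at its lowest located minimum, in electronic energy at B3LYP-D3(BJ)/6-31G(d)//B3LYP-D3(BJ)/def2-SVP in the gas phase. The second gives a 17.6 kcal/mol barrier above the reactant at its lowest located minimum, in electronic energy at B3LYP-D3(BJ)/def2-TZVP//B3LYP-D3(BJ)/def2-SVP in the gas phase. Of the two remaining levels, one gives a 24.0 kcal/mol barrier above the reactant at its lowest located minimum, in electronic energy at M06-2X/def2-TZVP//B3LYP-D3(BJ)/def2-SVP in the gas phase. The other gives a 22.3 kcal/mol barrier above the reactant at its lowest located minimum, in electronic energy at ωB97X-D/6-311+G(d,p)//B3LYP-D3(BJ)/def2-SVP in the gas phase.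

The reaction energies take the same order, on the same structures. The step begins this series with a reaction energy of -37.4 kcal/mol between the reactant and the product, each at its lowest located minimum, in electronic energy at B3LYP-D3(BJ)/def2-SVP in the gas phase. With the dispersion term removed, the step has a reaction energy of -34.2 kcal/mol between the reactant and the product, each at its lowest located minimum, in electronic energy at B3LYP/def2-SVP//B3LYP-D3(BJ)/def2-SVP in the gas phase. The two other basis sets come next, the first with a reaction energy of -39.0 kcal/mol between the reactant and the product, each at its lowest located minimum, in electronic energy at B3LYP-D3(BJ)/6-31G(d)//B3LYP-D3(BJ)/def2-SVP in the gas phase. The second comes with a reaction energy of -37.1 kcal/mol between the reactant and the product, each at its lowest located minimum, in electronic energy at B3LYP-D3(BJ)/def2-TZVP//B3LYP-D3(BJ)/def2-SVP in the gas phase. The series closes on the two remaining levels, one with a reaction energy of -34.7 kcal/mol between the reactant and the product, each at its lowest located minimum, in electronic energy at M06-2X/def2-TZVP//B3LYP-D3(BJ)/def2-SVP in the gas phase. The other has a reaction energy of -40.8 kcal/mol between the reactant and the product, each at its lowest located minimum, in electronic energy at ωB97X-D/6-311+G(d,p)//B3LYP-D3(BJ)/def2-SVP in the gas phase.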